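`C[SiH2:5][CH2:8][C@@H:3](c1ccc(C#N)cc1)[F:2]`

C3 is the busiest carbon here: as drawn in `C[SiH2:5][CH2:8][C@@H:3](c1ccc(C#N)cc1)[F:2]>>C[SiH2:5][F:2].N#Cc1ccc([CH:3]=[CH2:8])cc1`, it bears the fluorine F2, one hydrogen and a benzene ring with a cyano group para to the point of attachment, and it is a stereocentre. Next to it stands C8, a methylene carbon, and C8 carries Si5, a silicon with one methyl group and two hydrogens. As drawn, from left to right, this step is a four-centre beta-elimination of a 2-substituted ethylsilane. The left side is one molecule, `C[SiH2:5][CH2:8][C@H:3]([F:2])c1ccc(C#N)cc1`, with silicon and fluorine attached to neighbouring carbons. The right side is two molecules. `C[SiH2:5][F:2]` is a silane in which Si5 holds the methyl group, its two hydrogens and F2. `[CH2:8]=[CH:3]c1ccc(C#N)cc1` is the alkene, where C3 and C8 make up a vinyl group on the cyano-substituted ring, C3 with one hydrogen and C8 with two. New on the product side is Si5-F2. Gone are Si5-C8 and C3-F2. F2 passes from C3 to Si5. C8-C3 rises to a double bond. In the alkene, C3 is no longer a stereocentre. The two levels differ in how the energy is computed, not in the structures: the geometries are those of B3LYP-D3(BJ)/def2-SVP; the energies are electronic, in the gas phase; reaction energies are differences between the separate, relaxed molecules of the two sides. The reaction energy of this step is -18.5 kcal/mol at M06-2X/def2-TZVP, -16.6 kcal/mol at ωB97M-V/def2-TZVP: the reaction energy shifts by +1.9 kcal/mol. Over 174 counted steps of this class, the same change of level shifts the reaction energy by +1.1 kcal/mol in the median, by +0.2 kcal/mol to +1.9 kcal/mol in eight of ten; this step is among those counted and lies at the upper end of that span. With a further step of this class in hand, add 1.1 kcal/mol to the value at M06-2X/def2-TZVP, and the result estimates that step's reaction energy at ωB97M-V/def2-TZVP, allowing 0.9 kcal/mol (how far that span reaches from its median); it is the shift's spread that the margin measures: how near either level comes to the true value is another matter; a margin of more than half the median (0.9 kcal/mol on 1.1 kcal/mol) leaves the sign of the shift settled in eight cases of ten and its size open between +0.2 kcal/mol and +1.9 kcal/mol: what carries over is which way, not how far. On this step: -18.5 kcal/mol plus 1.1 kcal/mol gives -17.4 kcal/mol; the calculation at ωB97M-V/def2-TZVP has -16.6 kcal/mol, a gap of 0.8 kcal/mol, inside the margin; taken over unchanged, the value at M06-2X/def2-TZVP would lie 1.9 kcal/mol from the one at ωB97M-V/def2-TZVP.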